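`C[SiH:2](C)[C@H:3]1[CH:6]=[CH:4][CH:9]=[C:1]1c1ccccc1F`

Si2-C1 has to form and Si2-C3 has to break in `C[SiH:2](C)[C@H:3]1[CH:6]=[CH:4][CH:9]=[C:1]1c1ccccc1F>>C[SiH:2](C)[C@@:1]1(c2ccccc2F)[CH:3]=[CH:6][CH:4]=[CH:9]1`. As drawn, from left to right, this step is a [1,5]-sigmatropic shift of a silyl group around a cyclopentadiene ring. I read the ring next. It has five atoms: C3, C6, C4, C9 and C1, and C1 and C3 are bonded to each other on both sides. On the left, C3 is the saturated ring carbon. It holds a hydrogen and the dimethylsilyl group. C1 holds the fluorophenyl group. On the right, C1 is the saturated ring carbon. It holds the silicon and the fluorophenyl group, and C3 keeps its hydrogen. So the silicon moves to the neighbouring ring carbon. It keeps its two methyl groups and its own hydrogen. C6, C4 and C9 each hold one hydrogen on both sides.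

The double bonds have to shift as well. C4-C6 drops to a single bond. C1-C9 drops to a single bond. C3-C6 rises to a double bond. C9-C4 rises to a double bond. That settles the drawing. I need the path now, and I fix my terms. Barriers are counted from the minimum at the reactant end of the path; unless something else is named they are given in electronic energy, in the gas phase, at B3LYP-D3(BJ)/def2-SVP. By bond order is meant the Wiberg bond order in the IAO basis, by charge the IAO charge.

I follow Si2 along the path and keep both of its ring partners in view, C3 and C1. At 24% of the stretch of the path in which the bonds change the electronic energy at B3LYP-D3(BJ)/def2-SVP in the gas phase is 7.6 kcal/mol above the minimum at the reactant end of the path, with Si2-C1 at 2.49 Å (bond order 0.11), Si2-C3 at 1.99 Å (0.67).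

Now I want the saddle point. Where does the transition state lie? The transition state lies at 61% of the stretch of the path in which the bonds change. How far have the bond changes come there? Judged by how far the bond changes have come, the transition state is central. How high is the saddle point? The climb comes out as a barrier of 16.7 kcal/mol in electronic energy above the minimum at the reactant end of the path at B3LYP-D3(BJ)/def2-SVP in the gas phase. Beside it stands a barrier of 14.9 kcal/mol in electronic energy above the minimum at the reactant end of the path at ωB97M-V/def2-TZVP//B3LYP-D3(BJ)/def2-SVP in the gas phase.

Next comes the order at silicon. Do Si2-C3 and Si2-C1 change together, or one after the other? Along the path Si2-C3 and Si2-C1 change together. I check each bond on its own. Where is Si2-C3 half changed? Si2-C3 is half changed at 55% of the stretch of the path in which the bonds change. And Si2-C1? Si2-C1 is half changed at 57% of that stretch. Which of the two has come further at the transition state? Si2-C3 and Si2-C1 are about equally far along at the transition state. Along the path the bonds change in one stage.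

I take Si2-C1 and Si2-C3 once more, at the close of the stretch. At 99% of the stretch of the path in which the bonds change the electronic energy at B3LYP-D3(BJ)/def2-SVP in the gas phase is 11.2 kcal/mol above the minimum at the reactant end of the path, with Si2-C1 at 2.02 Å (bond order 0.67), Si2-C3 at 2.62 Å (0.08). The point at 99% of that stretch is not the path's end: its energy stands 4.0 kcal/mol above the minimum at the product end of the path. The calculation gives a reaction energy in electronic energy between the minima at the two ends of the path at B3LYP-D3(BJ)/def2-SVP in the gas phase that comes to 7.2 kcal/mol.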